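You sit today where the forecaster sat. It could see the structures, the bonds that change, the level, the medium and what was asked. It could not see a single number of the calculation. So let us begin with the drawing, and I want you to read it along with me.

The reaction as drawn runs `COC[N:8]=[N+:1]=[N-:2].C[C:9](C1OCCO1)=[CH2:7]>>COC[N:8]1[N:1]=[N:2][CH2:7][C@@:9]1(C)C1OCCO1`. The step drawn here, read from left to right, is a 1,3-dipolar cycloaddition of an azide to an alkene. Partner A is `COC[N:8]=[N+:1]=[N-:2]`, which bears N1, N2 and N8, and partner B is `[CH2:7]=[C:9](C)C1OCCO1`, which bears C7 and C9.

What can you read off these structures? N8 carries the methoxymethyl group, and N2 is the open end of the azide. C7 is a methylene end, and C9 carries a methyl group and the dioxolane ring. Two bonds form, N8-C9 and N2-C7, so a ring of five atoms closes through N1.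

What would someone make of this from the drawing alone? The forecaster reasoned that an alkyl azide and this alkene would give only a moderate frontier-orbital match. It argued that joining N8 to C9 would be costly, and that this would add to the barrier. The forecaster expected N8-C9 to be the longer new bond at the saddle point, and it expected N2-C7 to be the shorter one. It thought that neither bond would be near its final length, and it concluded that the transition state would be central.

Now turn to the calculation. The path runs in one stage, through a saddle point with a single imaginary frequency of 354i cm-1. Take the bond between the two substituted ends. The optimised structure has an N8-C9 distance of 2.17 Å at the transition state. The forecast of 2.40 Å for N8-C9 proved 0.23 Å too long.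

And the other new bond, between the methylene end and the open end of the azide? It comes out with an N2-C7 distance of 2.08 Å. On this contact, the forecast of 2.15 Å for N2-C7 proved 0.07 Å too long, which counts as a hit. For comparison, the closed ring has an N8-C9 distance of 1.48 Å at the product end of the path and an N2-C7 distance of 1.48 Å.

What does the motion across the saddle point look like? Of the stretching of the two forming bonds in the imaginary mode, N2-C7 makes up 66%.

Distances alone leave you short of a position on the path, so how far have the bonds come? Charges are IAO charges and bond orders are Wiberg bond orders in the IAO basis, at B3LYP-D3(BJ)/def2-SVP. The two new bonds carry an N8-C9 bond order of 0.30 at the transition state and an N2-C7 bond order of 0.40. The bonds of the azide chain and the alkene carry an N8-N1 bond order of 1.42, an N1-N2 bond order of 2.07 and a C9-C7 bond order of 1.50. N8-C9 has covered 31% of the way to its product bond order, and N2-C7 has covered 40% of the way to its product bond order. On average the two forming bonds stand at 36% of their change in bond order. You can also note a synchronicity of 0.88 at the transition state. So where on the path are we? The blind forecast that the transition state would be central does not hold: the saddle point is early.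

Which way does charge move on the way there? Partner A has taken up 0.09 e of charge at the transition state, and partner B has given up 0.09 e of charge at the transition state. For the frontier orbitals of the two partners, the gap from the HOMO of partner A to the LUMO of partner B at B3LYP-D3(BJ)/def2-SVP, 7.6 eV, is larger than the gap from the HOMO of partner B to the LUMO of partner A at B3LYP-D3(BJ)/def2-SVP, 6.2 eV.

Now we come to energies. Energies are given in electronic energy at ωB97X-D/def2-TZVP//B3LYP-D3(BJ)/def2-SVP in the gas phase and a barrier is counted from the complex of the two partners, unless something else is named. What does it cost to bend each partner into shape? The electronic distortion energy of partner B at B3LYP-D3(BJ)/def2-SVP in the gas phase, 8.9 kcal/mol, is smaller than that of partner A, 22.5 kcal/mol. Against that cost stands an electronic interaction energy of -19.9 kcal/mol between the two distorted partners at the transition state at B3LYP-D3(BJ)/def2-SVP in the gas phase.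

Look next at the two ends of the path. The step as a whole comes with a -23.5 kcal/mol reaction energy in electronic energy between the minima at the two ends of the path at ωB97X-D/def2-TZVP//B3LYP-D3(BJ)/def2-SVP in the gas phase.

That leaves the question you have been waiting for: how high is the climb? With the saddle point and the minima on both sides kept as optimised at B3LYP-D3(BJ)/def2-SVP, the barrier in electronic energy above the complex of the two partners in the gas phase comes to 18.9 kcal/mol at B3LYP-D3(BJ)/def2-SVP, 22.0 kcal/mol at B3LYP-D3(BJ)/def2-TZVP, 18.3 kcal/mol at PBE0-D3(BJ)/def2-SVP, 22.4 kcal/mol at ωB97X-D/def2-SVP and 25.5 kcal/mol at ωB97X-D/def2-TZVP. The blind forecast of 24.0 kcal/mol for the barrier in electronic energy above the complex of the two partners at ωB97X-D/def2-TZVP//B3LYP-D3(BJ)/def2-SVP in the gas phase proved 1.5 kcal/mol too low, which counts as a hit.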